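`C[C:4]1=[C:8](C(F)(F)F)[C@H:5]2[CH:9]=[CH:7][C@@H:6]1[C:10](=O)[O:1]2`

The bonds to account for are C6-C10 and C5-O1, in the reaction `C[C:4]1=[C:8](C(F)(F)F)[C@H:5]2[CH:9]=[CH:7][C@@H:6]1[C:10](=O)[O:1]2>>O=[C:10]=[O:1].C[c:4]1[cH:6][cH:7][cH:9][cH:5][c:8]1C(F)(F)F`.

As drawn, from left to right, this step is a retro-Diels-Alder loss of carbon dioxide from the bicyclic adduct of a 2-pyrone and an alkyne.

Which atoms carry these two bonds? C5 and C6 are the bridgehead carbons of the reactant, and three two-atom bridges join them. One bridge holds the double bond between C4 and C8, another the double bond between C7 and C9. The third is the lactone bridge, with O1 on C5 and C10 on C6, and C10 also carries a carbonyl oxygen.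

What sits on the substituted bridge? C4, bonded to C6, bears a methyl group. C8, bonded to C5, bears a trifluoromethyl group.

What leaves? C6-C10 and C5-O1 both break, and the lactone bridge departs as carbon dioxide, in which O1-C10 rises to a double bond.

What stays behind? A new benzene ring stands on C4, C6, C7, C9, C5 and C8. Beyond that ring, C5 and C6 now each bear a single hydrogen.

Both barriers are electronic energies in the gas phase, counted from the reactant at its lowest located minimum, on geometries from B3LYP-D3(BJ)/def2-SVP.

15.5 kcal/mol at B3LYP/def2-SVP, 15.0 kcal/mol at B3LYP-D3(BJ)/def2-SVP: this step's barrier moves by -0.5 kcal/mol between the two.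

Of its class 357 steps are computed alike: for them that move has a median of -0.4 kcal/mol, and eight of ten lie between -0.7 kcal/mol and -0.1 kcal/mol: this step lies inside that span.

For a next step of this class computed alike: add the class's median to the barrier at B3LYP/def2-SVP and allow for 0.3 kcal/mol: in eight of ten or more of these steps the sum lay that near the barrier at B3LYP-D3(BJ)/def2-SVP.

Left as it stands, this step's 15.5 kcal/mol at B3LYP/def2-SVP lies 0.5 kcal/mol from its barrier at B3LYP-D3(BJ)/def2-SVP; adding the median gives 15.1 kcal/mol and leaves 0.1 kcal/mol: within the allowance.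

The 357 steps counted include this step.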